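In `C=C[N:2]=[N+:5]=[N-:1].COC(OC)[C:8](C)=[CH2:4]>>C=C[N:2]1[N:5]=[N:1][C@:8](C)(C(OC)OC)[CH2:4]1`, a vinyl group sits on N2 of the azide, C8 of the alkene bears a methyl group and a dimethoxymethyl group, and C4 is a methylene end. N5 stands in the middle of the azide chain, between N2 and N1. As drawn, from left to right, this step is a 1,3-dipolar cycloaddition of an azide to an alkene. The new bonds N2-C4 and N1-C8 close a five-membered ring, and C8 becomes a quaternary centre. C4-C8 drops to a single bond, and so does N2-N5.

From the structures one would expect the quaternary centre at C8 to cost something at the transition state. The forecaster judged that cost moderate because C4 was unhindered and the vinyl group on N2 was small. The forecaster assumed that the acetal group left the alkene essentially neutral. Mild conjugation of the vinyl group with the azide should raise the barrier slightly. Altogether the barrier was expected to be somewhat elevated by the quaternary centre. The forecaster reasoned that giving up a pi bond of the alkene and one of the azide for two new single bonds and a ring should make the step clearly downhill.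

How high is the climb? Here the level is ωB97M-V/def2-TZVP//B3LYP-D3(BJ)/def2-SVP in the gas phase, energies are told in electronic energy and a barrier is measured from the separated molecules, save where something else is named. The calculation places the saddle point at a 19.3 kcal/mol barrier above the separated molecules, in electronic energy at ωB97M-V/def2-TZVP//B3LYP-D3(BJ)/def2-SVP in the gas phase. On the height of this climb, the blind forecast of 24.0 kcal/mol for the barrier in electronic energy above the separated molecules at ωB97M-V/def2-TZVP//B3LYP-D3(BJ)/def2-SVP in the gas phase turned out 4.7 kcal/mol too high.

Zero-point energy is the vibrational energy that a molecule keeps even in its lowest vibrational state. With this term included, the saddle point stands at a 20.2 kcal/mol barrier above the separated molecules, in electronic energy with zero-point energy at ωB97M-V/def2-TZVP//B3LYP-D3(BJ)/def2-SVP in the gas phase. The next kind of energy yields a 19.8 kcal/mol barrier above the separated molecules, in enthalpy at ωB97M-V/def2-TZVP//B3LYP-D3(BJ)/def2-SVP in the gas phase. Then comes a 32.7 kcal/mol barrier above the separated molecules, in free energy (harmonic, 1 atm) at ωB97M-V/def2-TZVP//B3LYP-D3(BJ)/def2-SVP in the gas phase. Going from electronic energy to free energy (harmonic, 1 atm) at B3LYP-D3(BJ)/def2-SVP in the gas phase raises the barrier, counted from the separated molecules, by 13.4 kcal/mol. The treatment of the low modes leads to a 33.6 kcal/mol barrier above the separated molecules, in free energy (low modes after Grimme, 1 atm) at ωB97M-V/def2-TZVP//B3LYP-D3(BJ)/def2-SVP in the gas phase. A change of standard state leads instead to a 30.8 kcal/mol barrier above the separated molecules, in free energy (harmonic, 1 M) at ωB97M-V/def2-TZVP//B3LYP-D3(BJ)/def2-SVP in the gas phase. With both choices made, the step has a 31.7 kcal/mol barrier above the separated molecules, in free energy (low modes after Grimme, 1 M) at ωB97M-V/def2-TZVP//B3LYP-D3(BJ)/def2-SVP in the gas phase.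

The same structures can also be taken to other levels. On the geometries optimised at B3LYP-D3(BJ)/def2-SVP, the saddle point's and those of the minima on both sides, the barrier in electronic energy above the separated molecules in the gas phase comes to 12.8 kcal/mol at B3LYP-D3(BJ)/def2-SVP, 17.0 kcal/mol at M06-2X/6-31G(d), 17.3 kcal/mol at ωB97X-D/def2-SVP and 19.3 kcal/mol at ωB97M-V/def2-TZVP. Set against the geometry's own level, going from B3LYP-D3(BJ)/def2-SVP to M06-2X/6-31G(d)//B3LYP-D3(BJ)/def2-SVP, in electronic energy in the gas phase, raises the barrier, counted from the separated molecules, by 4.2 kcal/mol. In the same comparison, going from B3LYP-D3(BJ)/def2-SVP to ωB97X-D/def2-SVP//B3LYP-D3(BJ)/def2-SVP, in electronic energy in the gas phase, raises the barrier, counted from the separated molecules, by 4.5 kcal/mol.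

The path leads on to the triazoline ring of the product. The step reaches a reaction energy that comes to -26.7 kcal/mol between the minima at the two ends of the path, in electronic energy at ωB97M-V/def2-TZVP//B3LYP-D3(BJ)/def2-SVP in the gas phase. The geometry's level gives a reaction energy that comes to -22.6 kcal/mol between the minima at the two ends of the path, in electronic energy at B3LYP-D3(BJ)/def2-SVP in the gas phase. The calculation also has a reaction energy that comes to -35.9 kcal/mol between the separate, relaxed molecules of the two sides, in electronic energy at ωB97M-V/def2-TZVP//B3LYP-D3(BJ)/def2-SVP in the gas phase. The blind forecast of -27.0 kcal/mol for the reaction energy in electronic energy between the separate, relaxed molecules of the two sides at ωB97M-V/def2-TZVP//B3LYP-D3(BJ)/def2-SVP in the gas phase turned out 8.9 kcal/mol too high.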